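Notes to self on this step: `c1(/C=C/C(/C=C/c2cc(OC)c(cc2)OC[C:5]#[CH:9])=O)c(Cl)cc(cc1)Cl.[N+:6](=[N:2]C1CCCCC1)=[N-:3]>>Clc1c(/C=C/C(=O)/C=C/c2ccc(c(OC)c2)OC[c:5]2[cH:9][n:2]([n:6][n:3]2)C2CCCCC2)ccc(Cl)c1`

The forecaster thought the azide would add across the alkyne in one thermal, uncatalysed step. In kind, the step is a cycloaddition of an azide to a terminal alkyne that gives the 1,4-triazole.

Reading the drawing first. In the reactants, C5 carries the oxymethylene group and C9 is the terminal alkyne carbon with its hydrogen. N2 carries the cyclohexyl ring and N3 is the terminal nitrogen of the azide, with N6 between them. In the product, C9-N2 and C5-N3 are new bonds, and C5, C9, N2, N6 and N3 make up the triazole ring.

The forecaster had the structures, the changing bonds, the method and what was asked, and no number. The forecaster reasoned that the dienone and the aryl rings would be too remote to matter much. It expected them to act mainly through weak contact between the two partners. The propargylic oxygen should make the alkyne slightly electron-poor, for only a small benefit. The forecaster argued that the main cost would be bending the azide and the alkyne away from linearity. It expected early orbital interaction to repay that only in part. Counting from the bound partners should add some lost dispersion.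

For the geometry, the forecaster expected a mildly uneven approach. It reasoned that N2 should be the more electron-rich end of the azide and should meet C9 with no substituent in the way. The forecaster concluded that C9-N2 would be somewhat further advanced. It expected C5-N3 to be slightly behind, since the oxymethylene group on C5 would hinder N3 and the alkyne should be polarised.

The source of both energies and geometries is a neural network potential named OrbMol v2. The potential approximates ωB97M-V/def2-TZVPD. A small network trained on similar steps at the potential's target DFT level corrected geometries and energies alike. Barriers count from the complex of both partners, in gas-phase electronic energy.

First the height of the step. The calculation comes out with a barrier of 21.7 kcal/mol. The blind guess of 21.0 kcal/mol for the barrier proved 0.7 kcal/mol too low. The barrier starts from a single conformer and arrangement of the partners, and a lower one may exist.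

Across the whole step there is a -73.9 kcal/mol reaction energy from one end of the path to the other.

Next the bonds themselves. GFN2-xTB yielded both the charges and the Wiberg bond orders. The saddle point shows a bond order of 0.26 for C9-N2 at the transition state and a bond order of 0.25 for C5-N3. Among the bonds of the two partners it has a bond order of 2.60 for C9-C5, a bond order of 1.48 for N2-N6 and a bond order of 2.09 for N6-N3.

For comparison, the product has C9-N2 at 1.35 Å at the end of the path and C5-N3 measuring 1.35 Å at the product end of the path.

Now the distances at the saddle point, one bond at a time. The computed structure shows C9-N2 measuring 2.11 Å in the transition state. The guess of 2.10 Å for C9-N2 proved 0.01 Å too short. The other new bond appears with C5-N3 at 2.19 Å at the transition state. The guess of 2.20 Å for C5-N3 came out 0.01 Å too long.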